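In `O=[C:4]=[CH2:1].C=C=N[CH:8]=C>>C=C=N[C:8](=C)[C:4](=O)[CH3:1]`, C1-H8 forms, C4-C8 forms and C8-H8 breaks. A carbon-carbon bond forms, a carbon-hydrogen bond forms, a carbon-hydrogen bond breaks and a carbon-carbon double bond becomes a single bond: this step and the other members of its class, steps that start from two molecules, taken from a public data set and computed anew, share this pattern of bonds. Of a structure only the changing bonds, and which of them have an atom in common, decide on membership; 10 non-hydrogen atoms is the largest member's size. One reactant, `[CH2:1]=[C:4]=O`, is ketene. Its methylene carbon C1 carries two hydrogens and is doubly bonded to C4, the central carbon of the cumulated chain, and C4 in turn carries a doubly bonded oxygen and no hydrogen. The other reactant, `C=C=N[CH:8]=C`, is a ketenimine with a vinyl group on its nitrogen. On one side the nitrogen is doubly bonded to a carbon that ends in a methylene group. On the other side it is singly bonded to C8, the inner carbon of the vinyl group. C8 has three partners as drawn: the nitrogen, a terminal methylene carbon joined by a double bond, and the hydrogen H8. In the step, H8 passes from C8 to C1 of the ketene, and C1-C4 drops to a single bond. At the saddle point C1, C4, C8 and H8 form a ring of four atoms. What is new in the product, `C=C=N[C:8](=C)[C:4]([CH3:1])=O`, is an acetyl group on C8: C4 bears the oxygen, C1 and C8, C1 is a methyl carbon with the former H8 as its third hydrogen, and C8 bears C4 in place of H8. B3LYP-D3(BJ)/def2-SVP for energies, geometries and harmonic frequencies alike, ideal gases at 298.15 K and 1 atm each; in this class two molecules meet at the saddle point, and barriers count from the separated molecules. A Gibbs free energy of activation adds to the electronic barrier the changes in zero-point energy, thermal enthalpy and, times minus the temperature, entropy. For this step the calculation gives 53.0 kcal/mol in electronic energy and 63.0 kcal/mol in free energy: its correction is +10.0 kcal/mol. Two molecules become one unit at the saddle point, so free motion turns into vibration: the entropy term alone comes to +12.1 kcal/mol. Among 72 steps of this class the correction runs from +10.0 kcal/mol to +14.5 kcal/mol in four cases of five, with +12.5 kcal/mol as its median; the step told here lies at the lower end of that range. With only the electronic barrier of a further step in hand: add 12.5 kcal/mol, keep 2.5 kcal/mol as margin; at least four of five counted steps lay inside. 53.0 kcal/mol plus 12.5 kcal/mol makes 65.5 kcal/mol; computed: 63.0 kcal/mol; the gap, 2.5 kcal/mol, lies inside the margin.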